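Bonds to make and break, reading off `C[C:9](=[CH2:1])[C:2](c1ccccc1)=[N+:5]=[N-:4]>>C[C:9]1=[C:2](c2ccccc2)[N:5]=[N:4][CH2:1]1`: C1-N4 is the one new bond, and every bond of the reactant stays in place at some order, which leaves nothing to break. The step drawn here, read from left to right, is a 1,5-electrocyclisation of a vinyldiazo compound to a 3H-pyrazole. The starting molecule carries its diazo group on C2, drawn with a formal plus charge on N5 and a formal minus charge on N4, so N4 is the terminal nitrogen. C2 also bears the phenyl ring and is joined by a single bond to C9. C9 bears a methyl group and is doubly bonded to C1, the methylene end. The open chain runs C1, C9, C2, N5, N4, with C1 and N4 as its two ends. C1-N4 closes the chain into a ring. C1-C9 and C2-N5 drop to single bonds, and C9-C2 rises to a double bond. The new ring is five-membered and neutral as drawn, and C1 now bears N4 beside its two hydrogens. Gas phase, electronic energies, barriers from the reactant at its lowest located minimum; the geometries come from B3LYP-D3(BJ)/def2-SVP. This step's barrier reads 24.1 kcal/mol at B3LYP/def2-SVP and 23.9 kcal/mol at B3LYP-D3(BJ)/def2-SVP, a move by -0.2 kcal/mol. In its class 99 steps are computed alike, median move -0.3 kcal/mol; eight of ten are found in the span from -0.7 kcal/mol to 0.0 kcal/mol: this step lies inside that span. Little comes from the class's median move, -0.3 kcal/mol, so look to the allowance; the class's median added to the barrier at B3LYP/def2-SVP estimates the barrier at B3LYP-D3(BJ)/def2-SVP for a next step computed alike, 0.4 kcal/mol being the allowance: among the steps counted the allowance covered eight of ten or more. With nothing added this step's barriers at B3LYP/def2-SVP and at B3LYP-D3(BJ)/def2-SVP lie 0.2 kcal/mol apart; the median puts the sum at 23.8 kcal/mol, a distance of 0.1 kcal/mol: within the allowance. This step is one of the 99 steps counted.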